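`[Cl:7][c:9]1[c:4]([cH:5]c2c(c(N3CCN(CC3)C(=O)c3oc([N+](=O)[O-])cc3)ncn2)c1)-[c:1]1[c:6](ccc([cH:8]1)Cl)[Cl:3]`

Around the single bond C1-C4, the atoms C6 and C8 flank C1 on a chlorinated benzene ring, while C5 and C9 flank C4 on the benzo ring of a chloroquinazoline, as this drawing displays: `[Cl:7][c:9]1[c:4]([cH:5]c2c(c(N3CCN(CC3)C(=O)c3oc([N+](=O)[O-])cc3)ncn2)c1)-[c:1]1[c:6](ccc([cH:8]1)Cl)[Cl:3]`. Next to the axis, C8 bears a hydrogen, C6 bears a chlorine, C5 bears a hydrogen and C9 bears a chlorine. The benzene ring carries a further chlorine on the carbon adjacent to C8, and this substituent lies away from the bond C1-C4. The fused pyrimidine ring of the quinazoline bears a piperazine through a nitrogen atom. The other nitrogen of that piperazine is acylated by a carbonyl group attached to a nitrofuran ring. Only the benzene ring and the benzo ring flank the moving bond, and the piperazine and nitrofuran portion serves here as a distant attachment.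

No bond forms or breaks: this is a biaryl-type turn through the plane. The drawing fixes the connections between atoms, yet it leaves the geometry of the turn open. Which atoms face each other as the rings pass through the plane? How far apart do the ring planes stand at each of the three points? Which contacts become tightest on the way over? Does the angle at C4 open, and does the central bond stretch? What does the passage cost, and do the two ends differ in energy?

The source of energies and geometries is OrbMol v2 (a neural network potential). At the top of the barrier C6 faces C5 and C8 faces C9. At the top of the barrier the angle between the two ring planes comes to 2°; it is about 75° in the starting form and about 80° in the final form. In torsional terms, the torsion C6-C1-C4-C9 is -178° at the top of the barrier. Where C6 passes C5, the nearest approach is Cl3···H5 at 2.19 Å. At the top of the barrier, where C8 meets C9, H8···Cl7 is down to 2.17 Å. Both contacts involve a chlorine on one ring and a hydrogen on the other. The angle C1-C4-C9 runs from 121° through 127° at the top of the barrier to 121°. C1-C4 is 1.49 Å in the starting form, 1.51 Å at the top of the barrier and 1.49 Å in the final form.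

The potential mimics ωB97M-V/def2-TZVPD. The energies at the three points complete the profile of the turn. Barriers start from the first minimum, in gas-phase electronic energy. The passage requires a climb of 18.9 kcal/mol to the saddle point. The barrier comes from a single initial conformer. The end minus the start is 0.1 kcal/mol, too little to call one the lower. Only this passage was computed, not the one that brings C6 past C9.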